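The question is which bonds change between the named atoms in `Clc1ccc([C:4]([C:8]2=[C:5]([CH3:9])CCC2)=[O:2])cc1>>Clc1ccc(/[C:4](=[C:8]2\CCC[C:5]2=[CH2:9])[OH:2])cc1`, and what barrier this step has.

The bond to be made is H9-O2 and the bond to be broken is H9-C9: H9 leaves the methyl carbon C9 and ends on the carbonyl oxygen O2. As drawn, from left to right, this step is a [1,5] sigmatropic shift of hydrogen from a methyl group, cis to the carbonyl group, to the oxygen of an enone or enal, giving a dienol.

The reactant `[CH3:9][C:5]1=[C:8]([C:4](=[O:2])c2ccc(Cl)cc2)CCC1` is a ketone. Its carbonyl carbon C4 bears O2 by a double bond, a para-chlorophenyl ring and the ring carbon C8. C8 belongs to a five-membered carbocycle and is joined by a double bond to its neighbour C5. Three methylene groups close the ring between C5 and C8. C5 carries the methyl group, whose carbon is C9 and one of whose three hydrogens is H9. The carbonyl group and the ring double bond are joined through the single bond C8-C4. The reactant is an enone, with C8 as its alpha carbon and C5 as its beta carbon.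

Along the chain from C9 to O2, C9-C5 rises to a double bond, C5-C8 drops to a single bond, C8-C4 rises to a double bond and C4-O2 drops to a single bond. In the product `[CH2:9]=[C:5]1CCC/[C:8]1=[C:4](/[OH:2])c1ccc(Cl)cc1`, C4 bears a hydroxyl group, made up of O2 and the former H9, and the ring atoms C5 and C8 each carry an exocyclic double bond, to the methylene end C9 and to C4.

Geometries from B3LYP-D3(BJ)/def2-SVP; on them electronic energies in the gas phase, barriers from the reactant at its lowest located minimum. 28.2 kcal/mol at B3LYP-D3(BJ)/def2-SVP, 31.9 kcal/mol at ωB97M-V/def2-TZVP: this step's barrier moves by +3.7 kcal/mol between the two. Of its class 225 steps are computed alike: for them that move has a median of +2.9 kcal/mol, and eight of ten lie between +2.1 kcal/mol and +3.7 kcal/mol: this step lies at the upper edge of that span. What to allow for on a next step of this class computed alike: 0.8 kcal/mol around the barrier at B3LYP-D3(BJ)/def2-SVP with the class's median added, as in eight of ten or more of these steps. With no median added, this step's two barriers, 28.2 kcal/mol and 31.9 kcal/mol, are 3.7 kcal/mol apart; once the median is added the distance is 0.8 kcal/mol (the sum: 31.1 kcal/mol): within the allowance. This step is itself among the 225 steps counted.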